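A methoxy group and an isopropyl group sit on the reacting atoms of this step, one on each ketene: `CO[CH:7]=[C:8]=O.CC(C)[CH:2]=[C:6]=O>>CO[C@@H:7]1[C:8](=O)[C@H:2](C(C)C)[C:6]1=O`. In `CO[CH:7]=[C:8]=O` the methoxy oxygen is bonded to C7, which also carries one hydrogen and a double bond to C8, and C8 holds a doubly bonded oxygen. In `CC(C)[CH:2]=[C:6]=O` the isopropyl group stands on C2, which carries one hydrogen and a double bond to C6, and C6 likewise holds a doubly bonded oxygen. C7 and C2 each have three neighbours as drawn; C8 and C6 each have two.

The product `CO[C@@H:7]1[C:8](=O)[C@H:2](C(C)C)[C:6]1=O` is a ring of four carbons that runs C7, C8, C2, C6 and back to C7. C7 bears the methoxy group and C2 the isopropyl group, each with its hydrogen, and both are drawn as stereocentres with four neighbours. C8 and C6 are the two carbonyl carbons of the ring, and each lies between C7 and C2. The two groups therefore end on ring atoms that are not bonded to each other.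

Two bonds form in this step, and each joins the substituted carbon of one ketene to the carbonyl carbon of the other: C7-C6 and C8-C2. C7-C8 drops to a single bond, and so does C2-C6. Both carbon-oxygen double bonds stand on each side of the arrow, and all atoms of the two ketenes are found in the product. The drawing fixes the connections alone; the height of the barrier between its two ends is a question for the calculation.

Each number in a solvent rests on single points at the gas-phase geometries, in electronic energy at B3LYP-D3(BJ)/def2-SVP, and is set against the gas phase; the barrier is counted from the complex of the two partners; up to 0.5 kcal/mol counts as about the same. The calculation gives the step a barrier of 13.5 kcal/mol in the gas phase. The conductor-like model lowers the barrier by 2.0 kcal/mol in acetonitrile and lowers it by 1.0 kcal/mol in toluene. SMD lowers the barrier by 2.6 kcal/mol in acetonitrile and lowers it by 1.4 kcal/mol in toluene. Between the conductor-like model and SMD the barrier differs most for acetonitrile: by 0.6 kcal/mol, SMD's being the lower. The charges are IAO charges. The labelled atoms are the two carbons of each ketene's carbon-carbon double bond, C7 and C8 in one and C2 and C6 in the other; at them C7-C6 and C8-C2 form, and C7-C8 and C2-C6 each drop to a single bond. Signs aside, the labelled atoms bear 0.12 e less charge at the transition state than at the reactant end of the path. In every 100 steps computed alike whose labelled atoms bear over 0.10 e less charge, signs aside, at the transition state, acetonitrile in the conductor-like model lowers the barrier in 31, raises it in 34 and leaves it about the same in 35: this step belongs to the 31 with the lower barrier; in SMD acetonitrile lowers this step's barrier.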